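In the reaction `C/[N:7]=[N+:5](\C)[N-:8]c1ccccc1Cl.C[C:2]#[CH:9]>>C[N:7]1[N:5](C)[N:8](c2ccccc2Cl)[CH:9]=[C:2]1C`, two bonds have to form, N7-C2 and N8-C9, and no bond breaks. Two other bonds change their drawn order: N7-N5 drops to a single bond, and C2-C9 drops to a double bond. N5-N8 is drawn as a single bond on both sides. The nitrogen partner, `C/[N:7]=[N+:5](\C)[N-:8]c1ccccc1Cl`, is an open chain of three nitrogens, N7, N5 and N8. N7 carries a methyl group and is drawn doubly bonded to N5. N5 carries the other methyl group and the formal positive charge. N8 carries the formal negative charge and a phenyl ring with a chlorine on the ring carbon next to the point of attachment. The other partner, `C[C:2]#[CH:9]`, is propyne: C2 carries a methyl group, C9 carries the terminal hydrogen, and a triple bond joins the two. The chain offers two ends, N7 and N8, and the alkyne offers two ends, C2 and C9. As drawn, N7 joins the carbon with the methyl group, C2, and N8 joins the carbon with the hydrogen, C9. That closes the ring of `C[N:7]1[N:5](C)[N:8](c2ccccc2Cl)[CH:9]=[C:2]1C`, five atoms in the order N7, N5, N8, C9, C2. Every substituent stays on its atom: methyl on N7, methyl on N5, the chlorophenyl ring on N8, hydrogen on C9 and methyl on C2. No atom of the ring bears a formal charge as drawn, and nothing leaves: the product holds every atom of the two reactants. Both new bonds belong to one step, and at its saddle point the reacting atoms form a ring of five atoms. How high does that saddle point stand?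

No structure was relaxed in a solvent: each number there rests on single points at the gas-phase geometries and is set against the gas phase; energies are electronic, at B3LYP-D3(BJ)/def2-SVP, the barrier counted from the complex of the two partners; 0.5 kcal/mol or less counts as about the same. The calculation gives a barrier of 19.9 kcal/mol in the gas phase for this step. For acetonitrile, the conductor-like model raises the barrier by 1.4 kcal/mol; SMD raises it by 1.4 kcal/mol. For toluene, the conductor-like model raises the barrier by 0.8 kcal/mol; SMD raises it by 0.6 kcal/mol. Of the two solvents in the conductor-like model, acetonitrile gives the higher barrier, by 0.6 kcal/mol. By charge is meant the IAO charge. The labelled atoms are the three chain nitrogens N7, N5 and N8 and the two alkyne carbons C2 and C9; at them N7-C2 and N8-C9 form, N7-N5 drops to a single bond and C2-C9 drops to a double bond. The labelled atoms bear 0.29 e less charge, whatever its sign, at the transition state than at the reactant end of the path. Take 100 steps computed alike whose labelled atoms bear over 0.10 e less charge, signs aside, at the transition state: acetonitrile in the conductor-like model lowers the barrier in 31 of them, leaves it about the same in 35 and raises it in 34; this step is among the 34 with the higher barrier; in SMD acetonitrile raises this step's barrier.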